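`C1C[C@H:8]2[N:7]=[N:4][C@@H:6]1[CH:9]=[N:1]2>>C1C[CH:8]=[N:1][CH:9]=[CH:6]1.[N:4]#[N:7]`

`COC[C@@H]1C[C@H:8]2[N:7]=[N:4][C@@H:6]1[CH:9]=[N:1]2>>COC[C@@H]1C[CH:8]=[N:1][CH:9]=[CH:6]1.[N:4]#[N:7]`

Each of the two reactions drawn here, read from left to right, is a retro-Diels-Alder loss of dinitrogen from the bridged adduct of an azine and an alkene or allene.

The two starting materials differ at one carbon: where the hydrogen member has a plain ring methylene, the methoxymethyl member carries a methoxymethyl group in place of one hydrogen. Each starting material is a bridged cage in which the bridgehead carbons C6 and C8 are linked by three two-atom bridges. One bridge is the azo unit N4-N7, with N4 on C6 and N7 on C8. The second is the imine unit N1-C9, with C9 on C6 and N1 on C8. The third is a pair of saturated carbons. The same bonds change in both reactions. C6-N4 and N7-C8 break, and no two atoms that stood apart become bonded. N4-N7 rises to a triple bond, C6-C9 and C8-N1 each rise to a double bond, and N1-C9 drops to a single bond. The methoxymethyl group sits on the saturated carbon bonded directly to C6. That unlabelled carbon keeps all its bonds; it stands next to C6, an atom that loses a bond, and two bonds away from C8. Each reaction gives dinitrogen, from N4 and N7, and a six-membered ring of five carbons and N1.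

All barriers here are electronic energies in the gas phase; the energies at both levels rest on the geometries optimised at B3LYP-D3(BJ)/def2-SVP; a barrier means, for both members, the height above the reactant at its lowest located minimum; no lower barrier is named where the two lie within 1.0 kcal/mol.

The hydrogen member comes to a barrier of 7.5 kcal/mol at B3LYP/def2-SVP, the methoxymethyl member to one of 9.3 kcal/mol, a gap of 1.8 kcal/mol with the hydrogen member as the lower.

At B3LYP-D3(BJ)/def2-SVP one finds a barrier of 7.7 kcal/mol for the hydrogen member and of 9.1 kcal/mol for the methoxymethyl member, a gap of 1.4 kcal/mol with the hydrogen member as the lower.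

Between B3LYP/def2-SVP and B3LYP-D3(BJ)/def2-SVP the two barriers move by +0.2 kcal/mol (the hydrogen member) and -0.2 kcal/mol (the methoxymethyl member); taken as the methoxymethyl member's barrier less the hydrogen member's, the gap is +1.8 kcal/mol at B3LYP/def2-SVP and +1.4 kcal/mol at B3LYP-D3(BJ)/def2-SVP, a move of 0.4 kcal/mol.

With 416 pairs of 385 reactions of this class counted, a barrier's move has a median size of 0.3 kcal/mol, a gap's move one of 0.1 kcal/mol, and eight of ten gaps move by no more than 0.3 kcal/mol; taken over the 70 pairs whose gap is called at B3LYP/def2-SVP: the same order at B3LYP-D3(BJ)/def2-SVP in 51, the other order in none, too close to call in 19; this pair is one of those counted.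

If a further pair of this class is in question, take the gap at B3LYP/def2-SVP as the estimate of the gap at B3LYP-D3(BJ)/def2-SVP, usually to within 0.3 kcal/mol; the barriers themselves move at least twice as far: 0.3 kcal/mol in the median against 0.1 kcal/mol; what is counted is what the change of level does to a pair's gap, not the error of either level.

Worked on this pair: a move of 0.4 kcal/mol, beyond the allowance of 0.3 kcal/mol; the pair's order holds: the hydrogen member has the lower barrier at B3LYP/def2-SVP and at B3LYP-D3(BJ)/def2-SVP.

How often such an estimate holds was counted on some computed cases of the class; for further cases it may hold less often.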